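`N#CC[C:9](CC#N)=[S+:3][O-:1].C[C:6]#[C:8]Br`

Both reactions join the same alkyne, `C[C:6]#[C:8]Br`, to a three-atom unit made up of C9, S3 and O1. In that unit S3 carries a formal positive charge and O1 a formal negative charge. The two members differ only in the pair of groups on C9: the cyanomethyl member is `N#CC[C:9](CC#N)=[S+:3][O-:1]` and the cyclopropyl member is `[O-:1][S+:3]=[C:9](C1CC1)C1CC1`. C9 is itself a reacting atom, so the change sits directly on the carbon that takes up a new bond. In the cyanomethyl groups a methylene carbon stands between C9 and each cyano group, whereas in the cyclopropyl groups a ring carbon is attached to C9. The alkyne has bromine on C8 and a methyl group on C6. C9-C8 forms and O1-C6 forms, which closes the five-membered ring of the product `CC1=C(Br)C(CC#N)(CC#N)SO1`.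

The forecaster reasoned that bromine would make C8 the electrophilic end of the alkyne. C9 should then act as the nucleophile as it reaches C8. Two cyanomethyl groups should pull electron density away from C9. Two cyclopropyl groups should push electron density toward it by conjugation. The forecaster also expected a cost from the branched cyclopropyl groups as C9 pyramidalizes. The forecaster concluded that the cyclopropyl member would have the lower barrier by a gap that these opposing effects would partly cancel.

Unless something else is named, an energy here is an electronic energy at ωB97M-V/def2-TZVP on geometries from B3LYP-D3(BJ)/def2-SVP in the gas phase, and a barrier is counted from the separated molecules. The blind forecast that the cyclopropyl member would have the lower barrier does not hold: the barrier in electronic energy above the separated molecules at ωB97M-V/def2-TZVP//B3LYP-D3(BJ)/def2-SVP in the gas phase for the cyclopropyl member, 22.6 kcal/mol, is higher than that for the cyanomethyl member, 20.9 kcal/mol. As for the size of the gap, the blind forecast of 2.0 kcal/mol for the gap by which the cyclopropyl member would lie below the other, both barriers taken in electronic energy above the separated molecules at ωB97M-V/def2-TZVP//B3LYP-D3(BJ)/def2-SVP in the gas phase, came out 3.7 kcal/mol too large. With the cyclopropyl groups on C9 in place of the cyanomethyl groups, the barrier in electronic energy above the separated molecules at ωB97M-V/def2-TZVP//B3LYP-D3(BJ)/def2-SVP in the gas phase of the cyclopropyl member lies 1.7 kcal/mol above that of the cyanomethyl member. For the level used for the geometries, the barrier in electronic energy above the separated molecules at B3LYP-D3(BJ)/def2-SVP in the gas phase for the cyanomethyl member, 10.3 kcal/mol, is lower than that for the cyclopropyl member, 13.2 kcal/mol.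

The group change sits on C9, and the bond to ask about next is C9-C8. In the optimised structures, C9-C8 at the transition state of the cyclopropyl member, 2.33 Å, is longer than that bond at the transition state of the cyanomethyl member, 2.29 Å. At the other end of the closing ring, O1-C6 at the transition state of the cyanomethyl member, 2.23 Å, is longer than that bond at the transition state of the cyclopropyl member, 2.14 Å. Bond orders are Wiberg bond orders in the IAO basis, at B3LYP-D3(BJ)/def2-SVP. On that scale, the two members are about the same in the share of its change in bond order that C9-C8 has made and the share of its change in bond order that O1-C6 has made, all at the transition state. In the calculation, the transition state is early in both members. Both members end in the five-membered ring, and the reaction energy in electronic energy between the separate, relaxed molecules of the two sides at ωB97M-V/def2-TZVP//B3LYP-D3(BJ)/def2-SVP in the gas phase for the cyclopropyl member, -54.6 kcal/mol, is higher than that for the cyanomethyl member, -60.1 kcal/mol.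

Does the O1-C6 distance at the transition state go along with the barrier here?

In this pair the lower barrier in electronic energy above the separated molecules at ωB97M-V/def2-TZVP//B3LYP-D3(BJ)/def2-SVP in the gas phase goes with the longer O1-C6 distance at the transition state.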